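Read from the drawing `C=C=[C:4]=[CH2:9].O=[CH:7][NH2:5]>>C=C=[CH:4][CH3:9].O=[C:7]=[NH:5]`, the reacting atoms carry the following groups: C9 is a methylene end, C4 is the next carbon along an unbranched chain of four carbons, and C7 is a formyl carbon, bearing H7 and an oxygen and joined to the nitrogen N5, which bears H5. The bonds that change in this step: two carbon-hydrogen bonds form, a carbon-hydrogen bond breaks, a hydrogen-nitrogen bond breaks, a carbon-nitrogen single bond becomes a double bond and a carbon-carbon double bond becomes a single bond; the members of its class, steps that start from two molecules, drawn from a public data set and recomputed here, share this pattern. Of a structure only the changing bonds, and which of them have an atom in common, decide on membership; 10 non-hydrogen atoms is the largest member's size. The hydrocarbon is butatriene, a chain of four carbons joined by three consecutive double bonds, and its partner is formamide. Both hydrogens that change place start on formamide, and both end on the terminal double bond of butatriene. C7-H7 breaks and H7-C4 forms. N5-H5 breaks and H5-C9 forms. In the same step N5-C7 rises to a double bond and C9-C4 drops to a single bond. At the saddle point the reacting atoms C7, H7, C4, C9, H5 and N5 form a ring of six atoms. In the products C9 is a methyl group on C4, C4 bears the former H7 at the end of an allene, and C7 is the central carbon of isocyanic acid. Counted from the separated molecules: electronic energies, gas phase, geometries from B3LYP-D3(BJ)/def2-SVP throughout. -4.0 kcal/mol: by so much this step's barrier moves from B3LYP/def2-SVP, 46.8 kcal/mol, to B3LYP-D3(BJ)/def2-SVP, 42.8 kcal/mol. For that change the class's median is -5.6 kcal/mol over 62 steps computed alike; eight of ten lie between -6.9 kcal/mol and -4.6 kcal/mol; this step lies over the upper end of that span. What carries over to a next step computed alike is the barrier at B3LYP/def2-SVP plus the class's median, with an allowance of 1.3 kcal/mol, as an estimate of the barrier at B3LYP-D3(BJ)/def2-SVP: eight of ten or more of the counted steps lay inside. This step's own barriers, 46.8 kcal/mol at B3LYP/def2-SVP and 42.8 kcal/mol at B3LYP-D3(BJ)/def2-SVP, differ by 4.0 kcal/mol; with the median added the sum reads 41.2 kcal/mol and misses by 1.6 kcal/mol: outside the allowance. This step is itself among the 62 steps counted.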